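A: The forecaster had the two drawn structures, `C[C:9](C)=[C:8](O)[C:6]([NH2:1])=[O:7]` and `CC(C)(N)C(O)=C=O`, the list of bonds that change, and the question. It had no geometry and no energy.

B: Then begin with the drawing. What does it show?

A: The amino group sits on the carbonyl carbon C6. C6 is joined to C8, which bears the hydroxyl group, and C8 is doubly bonded to C9, which bears two methyl groups. In the product the nitrogen stands on C9, and C8, C6 and O7 make a ketene. With labels: `C[C:9](C)=[C:8](O)[C:6](=[O:7])[NH2:1]>>C[C:9](C)([C:8](O)=[C:6]=[O:7])[NH2:1]`.

B: Which bonds does that involve?

A: C9-N1 forms and C6-N1 breaks. C8-C9 drops to a single bond, and C8-C6 rises to a double bond. No bond to hydrogen changes. N1, C6, C8 and C9 are the reacting atoms, so they close a ring of four atoms at the transition state.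

B: How did the forecaster get from there to a barrier?

A: The forecaster reasoned that the nitrogen lone pair would have to reach both termini at once in that four-membered arrangement. It thought that the stabilization of the amide would be given up along the way. It expected the ketene product to lie well above the amide. The forecaster concluded that these three things should put the barrier in the range of forbidden-type sigmatropic shifts.

B: And the look of the saddle point?

A: The forecaster argued that a costly reaction should have a late transition state. It pictured C6-N1 as largely broken there, and it expected C9-N1 to be on its way to forming.

B: What about the two lengths?

A: The forecaster expected C6-N1 to be strongly stretched. It guessed that C9-N1 would be the slightly longer of the two, since it thought that the nitrogen would arrive late at the fully substituted carbon.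

B: Now the geometry. Where do the two bonds to nitrogen start and end?

A: The calculation gives C6-N1 at 1.36 Å at the reactant end of the path and C9-N1 at 1.47 Å at the product end of the path. At the saddle point, C6-N1 at the transition state, 1.53 Å, is shorter than C9-N1, 1.94 Å.

B: Lengths are one measure. Are there bond orders?

A: Yes, with a convention: by bond order is meant the Wiberg bond order in the IAO basis, by charge the IAO charge, at B3LYP-D3(BJ)/def2-SVP. The calculation gives a bond order of 0.52 for C9-N1 at the transition state and a bond order of 0.84 for C6-N1. Along the carbon frame it gives a bond order of 1.15 for C8-C9, a bond order of 1.36 for C8-C6 and a bond order of 1.61 for C6-O7.

B: Expressed as progress toward the product?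

A: In the calculation C9-N1 has covered 51% of the way to its product bond order at the transition state, and C6-N1 has covered 33% of the way to its product bond order. On average, the two forming and breaking bonds have made 42% of their change in bond order on average. The calculation also gives a synchronicity of 0.79 at the transition state, and the path has a single stage.

B: Do the charges move?

A: For C9 the calculation gives a charge of -0.02 e on C9 at the reactant end of the path and a charge of 0.19 e on C9 at the transition state. For N1 it gives a charge of -0.47 e on N1 at the reactant end of the path and a charge of -0.40 e on N1 at the transition state.

B: Then the energies. Under what convention?

A: One sentence covers it: unless something else is named, an energy here is an electronic energy at ωB97M-V/def2-TZVP on geometries from B3LYP-D3(BJ)/def2-SVP in the gas phase, and a barrier is counted from the minimum at the reactant end of the path. The calculation gives a reaction energy of 35.5 kcal/mol in electronic energy between the minima at the two ends of the path at ωB97M-V/def2-TZVP//B3LYP-D3(BJ)/def2-SVP in the gas phase.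

B: How high is the climb, and does it depend on the functional?

A: According to the calculation, on this one geometry the barrier in electronic energy above the minimum at the reactant end of the path in the gas phase comes to 68.1 kcal/mol at B3LYP-D3(BJ)/def2-SVP, 69.4 kcal/mol at M06-2X/def2-TZVP and 67.7 kcal/mol at ωB97M-V/def2-TZVP.

B: Go through the guesses. The barrier?

A: On the height: the blind forecast of 60.0 kcal/mol for the barrier in electronic energy above the minimum at the reactant end of the path at ωB97M-V/def2-TZVP//B3LYP-D3(BJ)/def2-SVP in the gas phase came out 7.7 kcal/mol too low.

B: The position of the saddle point?

A: On that point, the blind forecast that the transition state would be late does not hold: the saddle point is central.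

B: The forming bond?

A: For the new bond to nitrogen, the blind forecast of 2.10 Å for C9-N1 at the transition state came out 0.16 Å too long.

B: And the breaking one?

A: For the old bond to nitrogen, the forecast of 2.00 Å for C6-N1 came out 0.47 Å too long.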